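The bonds to be made and broken are named by the atom labels of the reaction as drawn, `C=C(N)[N:5](O)[CH2:4][CH2:2]C>>[H]/[C-:4]=[N+:5](\O)C(=C)N.C[CH3:2]`. The steps of one class all share one pattern of changing bonds between the same elements; in this step a carbon-hydrogen bond forms, a carbon-carbon bond breaks, a carbon-hydrogen bond breaks and a carbon-nitrogen single bond becomes a double bond; the members are steps that start from one molecule, taken from two public data sets and computed anew. Membership goes by the changing bonds and by which of them share an atom, not by what else the molecule bears; the largest member has 10 non-hydrogen atoms.

The reactant is one open-chain molecule. Its nitrogen N5 carries three substituents: a hydroxyl group, a vinyl carbon that also bears an amino group and ends in a terminal methylene, and a propyl chain attached through C4. Along that chain, C4 is a methylene carbon bonded to N5, to C2 and to two hydrogens, one of which is H4. C2 is a second methylene carbon, and it bears the terminal methyl group. H4 is bonded to C4 in the reactant and to C2 in the product: C4-H4 breaks and C2-H4 forms. C4-C2 breaks in the same step, which divides the chain between its two inner carbons. At the saddle point H4, C2 and C4 form a three-membered ring of the reacting atoms, and N5 lies outside it. Two molecules result. One is ethane, in which C2 now bears the former H4. In the other, C4-N5 rises to a double bond; C4 bears one hydrogen and a formal negative charge, and N5 bears a formal positive charge.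

One level throughout, B3LYP-D3(BJ)/def2-SVP, gas phase, geometries and harmonic frequencies included; in this class one molecule passes through the saddle point; each barrier is taken from the minimum at the reactant end of the path. At absolute zero the vibrations still hold energy, the zero-point energy; its change up to the saddle point corrects the electronic barrier. The electronic barrier of this step, 73.7 kcal/mol, becomes 68.3 kcal/mol with zero-point energy: the correction amounts to -5.4 kcal/mol. In the 89 steps counted for this class the median correction is -5.0 kcal/mol, four in five from -5.6 kcal/mol to -4.2 kcal/mol; this step's correction lies inside that range. A margin of 0.8 kcal/mol around the electronic barrier less 5.0 kcal/mol took in at least four in five of these steps: keep it for a further step. Tried on this step: 73.7 kcal/mol with 5.0 kcal/mol taken off comes to 68.7 kcal/mol; the calculation gives 68.3 kcal/mol: 0.4 kcal/mol off, inside the margin.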